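The forecaster could see the two drawn molecules, the list of bonds that change, and the method; of the energies, distances and bond orders it could see nothing. The drawn structures already say a good deal. To fix the names, partner A is `[N-:6]=[N+:3]=[CH:8]c1ccccc1`, which bears N3, N6 and C8, and partner B is `[CH:2]1=[CH:9]C1`, which bears C2 and C9. In partner A the carbon C8 carries a phenyl group and a hydrogen and is joined to N3, which is joined in turn to the terminal N6. Partner B is a three-membered carbon ring whose double bond is C9-C2. In the product `c1ccc([C@@H:8]2[N:3]=[N:6][C@H:2]3C[C@H:9]32)cc1`, C8-C9 is a new bond and N6-C2 is a new bond, so a five-membered ring containing C8, N3, N6, C2 and C9 closes and shares the C9-C2 edge with the three-membered ring.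

From this the forecaster reasoned that the two new bonds would form in one transition state. It reasoned that the bent double bond of the small ring should be easily engaged, and that turning its trigonal carbons tetrahedral should ease the ring. The barrier was therefore expected to lie below that of an ordinary alkene. The forecaster thought that the phenyl group would dampen the carbon terminus of the three-atom unit, so that the barrier should not vanish. The forecaster judged that carbon terminus to be the nucleophilic end, and it expected the carbon-carbon contact to be the shorter of the two at the saddle point. The forecaster argued that two sigma bonds would be won at the cost of two pi interactions, so that energy should be released and the transition state should be early.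

The geometry comes before the energy. At the saddle point, where the reacting atoms form a ring of five atoms, the optimised structure has a C8-C9 distance of 2.29 Å at the transition state. On this contact, the forecast of 2.25 Å for C8-C9 was 0.04 Å too short, which counts as a hit. The carbon-nitrogen contact appears with an N6-C2 distance of 2.36 Å. The forecast of 2.45 Å for N6-C2 was 0.09 Å too long, which counts as a hit. For scale, the finished ring shows a C8-C9 distance of 1.52 Å at the product end of the path and an N6-C2 distance of 1.45 Å.

The height of the saddle point needs a convention: energies are given in electronic energy at ωB97M-V/def2-TZVP//B3LYP-D3(BJ)/def2-SVP in the gas phase, unless something else is named, and a barrier is counted from the separated molecules. With the geometry method alone the computed result is a barrier in electronic energy above the separated molecules at B3LYP-D3(BJ)/def2-SVP in the gas phase that comes to 6.3 kcal/mol. That figure can be taken apart, and the 13.6 kcal/mol of electronic energy to distort partner A, the 5.5 kcal/mol of electronic energy to distort partner B and the electronic interaction energy of -12.8 kcal/mol between them add up to the barrier of 6.3 kcal/mol in electronic energy above the separated molecules at B3LYP-D3(BJ)/def2-SVP in the gas phase. Next to it the calculation places a barrier in electronic energy above the separated molecules at ωB97M-V/def2-TZVP//B3LYP-D3(BJ)/def2-SVP in the gas phase that comes to 9.4 kcal/mol. Regarding this height, the blind forecast of 9.0 kcal/mol for the barrier in electronic energy above the separated molecules at ωB97M-V/def2-TZVP//B3LYP-D3(BJ)/def2-SVP in the gas phase was 0.4 kcal/mol too low, which counts as a hit. The calculation also yields a reaction energy of -62.5 kcal/mol in electronic energy between the separate, relaxed molecules of the two sides at ωB97M-V/def2-TZVP//B3LYP-D3(BJ)/def2-SVP in the gas phase.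

What remains is the position of the saddle point along the path, which is read from bond orders; by bond order is meant the Wiberg bond order in the IAO basis, by charge the IAO charge, at B3LYP-D3(BJ)/def2-SVP. For the two forming bonds, C8-C9 has made 28% of its change in bond order at the transition state, and N6-C2 has made 23% of its change in bond order. The bonds already present are found as C8-N3 with a bond order of 1.28, C9-C2 with a bond order of 1.63 and N6-N3 with a bond order of 2.30. On average the two forming bonds stand at 25% of their change in bond order. As to where that places the saddle point, the blind forecast that the transition state would be early holds: this is an early transition state.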